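`N#CC[C:3](/[CH:4]=[CH:6]/CCCC[CH:8]=[CH2:1])=[CH2:2]`

The bonds to make are C6-C8 and C2-C1, in `N#CC[C:3](/[CH:4]=[CH:6]/CCCC[CH:8]=[CH2:1])=[CH2:2]>>N#CC[C:3]1=[CH:4][C@H:6]2CCCC[C@@H:8]2[CH2:1][CH2:2]1`. As drawn, no atom pair comes apart. C3-C2, C6-C4 and C8-C1 each drop to a single bond, and C4-C3 rises to a double bond. So the carbons C2, C3, C4 and C6 carry the two conjugated double bonds of the reactant, C8 and C1 carry the terminal double bond, and four methylene groups link C6 to C8. The cyano group hangs on a methylene at C3 and stays out of the bond changes. The product has two six-membered rings sharing one bond, and one of the rings keeps a double bond. The rings meet at C6-C8, and at the saddle point the ring fusion is trans.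

The step drawn here, read from left to right, is an intramolecular Diels-Alder reaction.

Note to self: this one saddle point has several correct barriers. What is the reference number? How far does it move with the kind of energy, and how far with the level?

Convention for everything below: unless something else is named, an energy here is an electronic energy at ωB97M-V/def2-TZVP on geometries from B3LYP-D3(BJ)/def2-SVP in the gas phase and a barrier is counted from the reactant at its lowest located minimum. The calculation gives this saddle point a barrier of 26.1 kcal/mol above the reactant at its lowest located minimum, in electronic energy at ωB97M-V/def2-TZVP//B3LYP-D3(BJ)/def2-SVP in the gas phase.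

Now step through the kinds of energy. With the zero-point term included, the step has a barrier of 26.9 kcal/mol above the reactant at its lowest located minimum, in electronic energy with zero-point energy at ωB97M-V/def2-TZVP//B3LYP-D3(BJ)/def2-SVP in the gas phase. Enthalpy comes next, with a barrier of 25.5 kcal/mol above the reactant at its lowest located minimum, in enthalpy at ωB97M-V/def2-TZVP//B3LYP-D3(BJ)/def2-SVP in the gas phase. Free energy is the next stop, and the saddle point sits at a barrier of 30.1 kcal/mol above the reactant at its lowest located minimum, in free energy (harmonic, 1 atm) at ωB97M-V/def2-TZVP//B3LYP-D3(BJ)/def2-SVP in the gas phase.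

The treatment after Grimme places each vibration's entropy between that of a harmonic oscillator and that of a free rotor, the softer the vibration the closer to the rotor, while zero-point energy and enthalpy stay harmonic. With it the step has a barrier of 29.1 kcal/mol above the reactant at its lowest located minimum, in free energy (low modes after Grimme, 1 atm) at ωB97M-V/def2-TZVP//B3LYP-D3(BJ)/def2-SVP in the gas phase.

The standard state is the last switch on this list. The harmonic version now shows a barrier of 30.1 kcal/mol above the reactant at its lowest located minimum, in free energy (harmonic, 1 M) at ωB97M-V/def2-TZVP//B3LYP-D3(BJ)/def2-SVP in the gas phase. The low-mode version shows a barrier of 29.1 kcal/mol above the reactant at its lowest located minimum, in free energy (low modes after Grimme, 1 M) at ωB97M-V/def2-TZVP//B3LYP-D3(BJ)/def2-SVP in the gas phase.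

Next, keep the geometries and swap the level: with the saddle point and the minima on both sides kept as optimised at B3LYP-D3(BJ)/def2-SVP, the barrier in electronic energy above the reactant at its lowest located minimum in the gas phase comes to 19.8 kcal/mol at B3LYP-D3(BJ)/def2-SVP, 26.5 kcal/mol at B3LYP/6-31G(d), 23.0 kcal/mol at B3LYP-D3(BJ)/def2-TZVP, 24.2 kcal/mol at M06-2X/6-311+G(d,p) and 26.1 kcal/mol at ωB97M-V/def2-TZVP. Taking the geometry's own level as the reference, going from B3LYP-D3(BJ)/def2-SVP to B3LYP-D3(BJ)/def2-TZVP//B3LYP-D3(BJ)/def2-SVP, in electronic energy in the gas phase, raises the barrier, counted from the reactant at its lowest located minimum, by 3.2 kcal/mol. In the same comparison, going from B3LYP-D3(BJ)/def2-SVP to M06-2X/6-311+G(d,p)//B3LYP-D3(BJ)/def2-SVP, in electronic energy in the gas phase, raises the barrier, counted from the reactant at its lowest located minimum, by 4.4 kcal/mol. The third entry to note: going from B3LYP-D3(BJ)/def2-SVP to B3LYP/6-31G(d)//B3LYP-D3(BJ)/def2-SVP, in electronic energy in the gas phase, raises the barrier, counted from the reactant at its lowest located minimum, by 6.7 kcal/mol.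

Where does the step lead? It has a -44.9 kcal/mol reaction energy between the minima at the two ends of the path, in electronic energy at B3LYP-D3(BJ)/def2-SVP in the gas phase. It also has a -46.6 kcal/mol reaction energy between the minima at the two ends of the path, in electronic energy at ωB97M-V/def2-TZVP//B3LYP-D3(BJ)/def2-SVP in the gas phase.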